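`CC(C)(C)[N:4]=[N+:7]=[N-:1].C[C:6]#[C:8]Br>>CC(C)(C)[n:4]1[n:7][n:1][c:8](Br)[c:6]1C`

`c1ccc(C[N:4]=[N+:7]=[N-:1])cc1.C[C:6]#[C:8]Br>>C[c:6]1[n:4](Cc2ccccc2)[n:7][n:1][c:8]1Br`

The pair shown is made of two reactions of a single class: from left to right as drawn, a 1,3-dipolar cycloaddition of an azide to an alkyne each time.

The tert-butyl member and the benzyl member start from the same alkyne, with a methyl group on C6 and a bromine on C8. On the left-hand side of each reaction stand two separate molecules: that alkyne and an azide, a chain of three nitrogens running N4, N7, N1. On the right-hand side stands one molecule, a triazole, whose five-membered ring is made up of N4, N7, N1, C8 and C6. The right-hand side has two bonds that the left-hand side lacks: N4-C6 and N1-C8. Every pair of atoms bonded on the left is still bonded on the right, so nothing comes apart. N4-N7, drawn double on the left, and C6-C8, drawn triple there, are both ring bonds on the right. The one change from member to member is the group on N4, an atom whose bonds change, and it sits on N4 on both sides. In the tert-butyl member, N4 carries a carbon bearing three methyl groups. In the benzyl member, N4 carries a methylene carbon, and the phenyl ring stands on that carbon, one atom away from N4.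

A reaction energy is, for both members, the difference between the separate, relaxed molecules of the two sides, left-hand side subtracted from right-hand side; the same structures, those optimised at B3LYP-D3(BJ)/def2-SVP, are used at both levels; two reaction energies within 1.0 kcal/mol of each other are too close to call; otherwise the more negative one is named as the lower; the four reaction energies are electronic energies, computed for the gas phase.

At B3LYP/def2-SVP, -65.3 kcal/mol is computed as the reaction energy of the tert-butyl member, -71.1 kcal/mol as that of the benzyl member; the two differ by 5.8 kcal/mol, with the benzyl member the lower.

At B3LYP-D3(BJ)/def2-SVP the reaction energy of the tert-butyl member is -73.6 kcal/mol and that of the benzyl member -79.0 kcal/mol, so that the benzyl member lies 5.4 kcal/mol lower.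

Run the benzyl member's reaction forwards and the tert-butyl member's backwards, on paper: the energy of that exchange is the benzyl member's reaction energy less the tert-butyl member's.

On going from B3LYP/def2-SVP to B3LYP-D3(BJ)/def2-SVP the reaction energy of the tert-butyl member shifts by -8.3 kcal/mol, the one of the benzyl member by -7.9 kcal/mol; with its sign, the difference is -5.8 kcal/mol before and -5.4 kcal/mol after the change, 0.4 kcal/mol apart.

The count for this class covers 420 pairs built from 327 reactions: a pair's difference changes by a median of 0.5 kcal/mol, against 6.4 kcal/mol for a reaction energy alone, both as sizes; in eight pairs out of ten the change is 1.0 kcal/mol or less; for the 267 pairs that can be ranked at B3LYP/def2-SVP, the ranking at B3LYP-D3(BJ)/def2-SVP is the same in 229, reversed in 3 and too close to call in 35; this pair was itself counted.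

In the case of one more pair from this class, take the difference as it stands at B3LYP/def2-SVP and use that value at B3LYP-D3(BJ)/def2-SVP: eight pairs out of ten stay within 1.0 kcal/mol; in 229 of the 267 ranked pairs the lower member stays the same; the 0.5 kcal/mol of a difference compares with 6.4 kcal/mol for a reaction energy on its own: at least double; the counts compare one setting with the other and give no verdict on either level.

This pair: a change of 0.4 kcal/mol in the difference, within the 1.0 kcal/mol that covers eight pairs in ten; and the benzyl member keeps the lower reaction energy from B3LYP/def2-SVP to B3LYP-D3(BJ)/def2-SVP.

How often such an estimate holds was counted on some computed cases of the class; for further cases it may hold less often.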